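`Fc1ccc(C[N+:2]([B-:6](F)(F)[CH2:7][CH:3]=[CH2:8])=[CH2:4])cc1`

Boron B6 bears two fluorine atoms and an allyl chain, attached through its methylene C7; the chain continues to C3 and ends in the methylene C8, with a double bond between C3 and C8. B6 carries a formal negative charge and is bonded to N2, which carries a formal positive charge. Nitrogen N2 also bears a para-fluorobenzyl group and is joined by a double bond to the methylene C4. The reaction as drawn is `Fc1ccc(C[N+:2]([B-:6](F)(F)[CH2:7][CH:3]=[CH2:8])=[CH2:4])cc1>>Fc1ccc(C[N:2]([B:6](F)F)[CH2:4][CH2:8][CH:3]=[CH2:7])cc1`. The step drawn here, read from left to right, is a transfer of the allyl group from boron to the imine carbon within the adduct of an allylborane with an imine, over a ring of six, giving an aminoborane. The atoms C4, N2, B6, C7, C3 and C8 make an open chain of six, with C4 and C8 at its two ends. C8-C4 is the new bond, and C7-B6 breaks. In the same step, C3-C7 rises to a double bond, C8-C3 drops to a single bond and N2-C4 drops to a single bond. The allyl chain therefore leaves boron through one end and arrives at carbon through the other, and both formal charges are gone in the product `C=CCCN(Cc1ccc(F)cc1)B(F)F`. The optimised transition state has the reacting atoms in a ring of six atoms, in a boat shape.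

How high is the saddle point between these two structures? What becomes of that height when zero-point energy, enthalpy and free energy replace the bare electronic energy? What do the treatment of low modes and the standard state do to it? And where does the step end in energy?

One saddle point can carry several barrier numbers, each correct for its own kind of energy. For what comes now, the level is ωB97M-V/def2-TZVP//B3LYP-D3(BJ)/def2-SVP in the gas phase, the energies are given in electronic energy and a barrier is counted from the reactant at its lowest located minimum, unless something else is named. The climb to the saddle point comes out as a 14.3 kcal/mol barrier at ωB97M-V/def2-TZVP//B3LYP-D3(BJ)/def2-SVP in the gas phase, in electronic energy, above the reactant at its lowest located minimum. Zero-point energy is the next term, and with it the step has a 14.6 kcal/mol barrier at ωB97M-V/def2-TZVP//B3LYP-D3(BJ)/def2-SVP in the gas phase, in electronic energy with zero-point energy, above the reactant at its lowest located minimum. Enthalpy comes next, and the calculation places a 13.8 kcal/mol barrier at ωB97M-V/def2-TZVP//B3LYP-D3(BJ)/def2-SVP in the gas phase, in enthalpy, above the reactant at its lowest located minimum on the same saddle point. The free energy of activation is the free-energy difference between the transition state and the reactant, the quantity that fixes the rate constant in transition-state theory. For this step the calculation arrives at a 16.1 kcal/mol barrier at ωB97M-V/def2-TZVP//B3LYP-D3(BJ)/def2-SVP in the gas phase, in free energy (harmonic, 1 atm), above the reactant at its lowest located minimum. The barrier, counted from the reactant at its lowest located minimum, rises by 1.8 kcal/mol when free energy (harmonic, 1 atm) takes the place of electronic energy at B3LYP-D3(BJ)/def2-SVP in the gas phase. The treatment of low modes is the next choice, and it gives a 15.6 kcal/mol barrier at ωB97M-V/def2-TZVP//B3LYP-D3(BJ)/def2-SVP in the gas phase, in free energy (low modes after Grimme, 1 atm), above the reactant at its lowest located minimum. The barrier, counted from the reactant at its lowest located minimum, rises by 1.3 kcal/mol when free energy (low modes after Grimme, 1 atm) takes the place of electronic energy at B3LYP-D3(BJ)/def2-SVP in the gas phase. The standard state remains to be changed. The harmonic treatment then gives a 16.1 kcal/mol barrier at ωB97M-V/def2-TZVP//B3LYP-D3(BJ)/def2-SVP in the gas phase, in free energy (harmonic, 1 M), above the reactant at its lowest located minimum. The Grimme treatment of the low modes gives a 15.6 kcal/mol barrier at ωB97M-V/def2-TZVP//B3LYP-D3(BJ)/def2-SVP in the gas phase, in free energy (low modes after Grimme, 1 M), above the reactant at its lowest located minimum.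

The aminoborane marks the end of the path. The step has a -26.0 kcal/mol reaction energy at ωB97M-V/def2-TZVP//B3LYP-D3(BJ)/def2-SVP in the gas phase, in electronic energy, between the minima at the two ends of the path. The path also shows a -25.7 kcal/mol reaction energy at B3LYP-D3(BJ)/def2-SVP in the gas phase, in electronic energy, between the minima at the two ends of the path.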